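All that the forecaster could see were the structures, the bonds that change, the level and the medium; every number of the calculation stayed hidden from it. The reaction as drawn is `COC(=O)C[n:1]1[n:8][c:2](C)[o:9][c:3]1=O>>COC(=O)C[N-:1][N+:8]#[C:2]C.O=[C:3]=[O:9]`. The step drawn here, read from left to right, is a loss of carbon dioxide from a 1,3,4-oxadiazol-2(3H)-one to a nitrile imine. The ring holds five atoms: N1, N8, C2, O9 and C3. C2 carries the methyl group, C3 carries an exocyclic carbonyl oxygen, and N1 carries a side chain that ends in the ester group. C2-O9 and N1-C3 break. C3 and O9 leave as carbon dioxide, while N1, N8 and C2 remain joined in an open chain.

The forecaster reasoned that stretching C2-O9 would let nitrile character develop at C2. It reasoned too that N1 could take up negative charge with help from the nearby ester group. The forecaster expected N1-C3 to resist stretching because of its amide-like character and a carbonyl still partly conjugated with N1. It pictured N1-C3 as the shorter of the two breaking bonds at the transition state. The forecaster concluded that breaking two ring bonds and creating a high-energy dipole would be a demanding process. It judged the transition state to be late, since bond cleavage would be advanced and the carbon dioxide fragment would be almost linear at that point.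

Start with the geometry. The computed structures have C2-O9 measuring 1.36 Å at the reactant end of the path and C2-O9 measuring 2.45 Å at the transition state. The forecast of 2.05 Å for C2-O9 was 0.40 Å too short. For the other breaking bond, the same two points give N1-C3 measuring 1.38 Å at the reactant end of the path and N1-C3 measuring 1.67 Å at the transition state. The forecast of 1.85 Å for N1-C3 was 0.18 Å too long.

Distances alone leave open how much of each bond survives, and electron counts come next. By bond order is meant the Wiberg bond order in the IAO basis, by charge the IAO charge, at B3LYP-D3(BJ)/def2-SVP. The bond order of N1-C3 at the transition state, 0.61, is larger than that of C2-O9, 0.11. C2-O9 has made 89% of its change in bond order at the transition state, and N1-C3 has made 47% of its change in bond order. The two breaking bonds have made 68% of their change in bond order on average. Within the two departing fragments, the optimised structure has a C2-N8 bond order of 2.30, a C3-O9 bond order of 1.60 and an N8-N1 bond order of 1.22. The oxygen that leaves the ring carries a charge of -0.31 e on O9 at the reactant end of the path and a charge of -0.52 e on O9 at the transition state. The step has a synchronicity of 0.69 at the transition state, and along the path the bonds change in one stage. These values lead to the position of the transition state on the path. The blind forecast that the transition state would be late holds: this is a late transition state.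

The energies remain. The level is ωB97M-V/def2-TZVP//B3LYP-D3(BJ)/def2-SVP in the gas phase and the energies are given in enthalpy, unless something else is named; a barrier is counted from the minimum at the reactant end of the path. Across the whole step, the calculation arrives at a reaction energy in enthalpy between the minima at the two ends of the path at ωB97M-V/def2-TZVP//B3LYP-D3(BJ)/def2-SVP in the gas phase that comes to 44.2 kcal/mol. The climb itself comes out as a 55.1 kcal/mol barrier in enthalpy above the minimum at the reactant end of the path at ωB97M-V/def2-TZVP//B3LYP-D3(BJ)/def2-SVP in the gas phase. The blind forecast of 39.0 kcal/mol for the barrier in enthalpy above the minimum at the reactant end of the path at ωB97M-V/def2-TZVP//B3LYP-D3(BJ)/def2-SVP in the gas phase was 16.1 kcal/mol too low.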